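`CC[C:3](/[CH:5]=[N:8]/c1ccccc1F)=[N+:4]=[N-:9]`

A: One bond has to be made, N8-N9, and the drawing breaks none outright: `CC[C:3](/[CH:5]=[N:8]/c1ccccc1F)=[N+:4]=[N-:9]>>CC[c:3]1[cH:5][n:8](-c2ccccc2F)[n:9][n:4]1`.

B: Walk me through the left side.

A: C3 carries the ethyl group and is joined to N4, and N4 is joined to the end nitrogen N9. N4 has the formal positive charge and N9 the negative one. The other neighbour of C3 is C5, a carbon with one hydrogen, and C5 is double-bonded to N8, which bears the fluorophenyl ring. The fluorine stands on the ring carbon next to the one bonded to N8.

B: So N8 and N9 are the two ends of a chain: N8, C5, C3, N4, N9.

A: Yes, and joining those ends closes a ring. The product holds a five-membered ring with the ethyl group on one of its carbons and the fluorophenyl ring on one of its nitrogens. C5 keeps its hydrogen, and the drawn charges are gone from the product.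

The step drawn here, read from left to right, is a ring closure of an alpha-diazoimine to a 1,2,3-triazole.

B: The drawing rewrites the neighbouring bonds as well. C5-C3 is single on the left, N8-C5 is double, and N4-N9 belongs to the diazo unit. In the product all three are ring bonds beside N8-N9. Neither the ethyl group nor the fluorophenyl ring has a bond drawn differently on the two sides.

A: For the path, then: unless something else is named, an energy here is an electronic energy at B3LYP-D3(BJ)/def2-SVP in the gas phase and a barrier is counted from the minimum at the reactant end of the path. Bond orders are Wiberg bond orders in the IAO basis and charges are IAO charges. The path runs in one stage.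

B: Where does the transition state lie?

A: 29% of the stretch of the path in which the bonds change lies before the transition state.

B: How far has N8-N9 come there?

A: At the transition state the forming bond stands at 20% of its change in bond order; under 40% counts as early and over 60% as late, so it is early; the per cent of the stretch measures something else, the place on the way.

B: And how high is that saddle point?

A: The calculation gives a 6.1 kcal/mol barrier at B3LYP-D3(BJ)/def2-SVP in the gas phase, in electronic energy, above the minimum at the reactant end of the path. Beside it stands an 8.6 kcal/mol barrier at ωB97M-V/def2-TZVP//B3LYP-D3(BJ)/def2-SVP in the gas phase, in electronic energy, above the minimum at the reactant end of the path.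

B: What do N8 and N9 look like further along?

A: Once 50% of the stretch of the path in which the bonds change lies behind, the electronic energy at B3LYP-D3(BJ)/def2-SVP in the gas phase has come to 5.1 kcal/mol above the minimum at the reactant end of the path; N8-N9 measures 2.05 Å (bond order 0.49).

B: And N8-N9 toward the close of that stretch?

A: Once 98% of that stretch lies behind, the energy has come to -12.4 kcal/mol; N8-N9 measures 1.44 Å (bond order 1.13). From the point at 98% of that stretch the energy has 7.4 kcal/mol yet to fall to the minimum at the product end of the path. The step carries a -19.8 kcal/mol reaction energy at B3LYP-D3(BJ)/def2-SVP in the gas phase, in electronic energy, between the minima at the two ends of the path.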